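`O=[N+]([O-])c1ccc([C:4](=[O:8])[SiH3:7])cc1`

Start with the structure on the left. C4 is a carbonyl carbon with three neighbours: O8 through a double bond, Si7 through a single bond, and a carbon of a benzene ring. That ring has six atoms and holds a nitro group on the carbon opposite the one that bears C4. The nitrogen of the nitro group carries a formal positive charge and one of its oxygens a formal negative charge, and the group is drawn alike on both sides of the arrow. Si7 has four neighbours, C4 and three hydrogens. O8 has one neighbour, C4. Written out, the reaction is `O=[N+]([O-])c1ccc([C:4](=[O:8])[SiH3:7])cc1>>O=[N+]([O-])c1ccc([C:4][O:8][SiH3:7])cc1`.

The step drawn here, read from left to right, is a 1,2-shift of silicon from carbon to oxygen in an acylsilane.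

Now compare the two sides atom by atom. Si7-O8 forms. Si7-C4 breaks. C4-O8 drops to a single bond. On the right Si7 again has four neighbours, with O8 in the place of C4, and the three hydrogens stay on it. O8 now has two neighbours, C4 and Si7. C4 has two as well, O8 and the ring carbon. The silicon thus moves between two atoms that remain bonded to each other on both sides of the arrow.

Energies and distances come from the calculation. What follows is electronic energy at B3LYP-D3(BJ)/def2-SVP in the gas phase wherever nothing else is named, with each barrier counted from the minimum at the reactant end of the path. By bond order is meant the Wiberg bond order in the IAO basis, by charge the IAO charge.

How far does Si7 stand from O8 and from C4 at a point on the way? 24% into the stretch of the path in which the bonds change, the electronic energy at B3LYP-D3(BJ)/def2-SVP in the gas phase stands at 35.4 kcal/mol above the minimum at the reactant end of the path; Si7-O8 is 1.93 Å long (bond order 0.32), Si7-C4 is 1.97 Å long (0.64).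

Where does the transition state lie? The transition state comes at 39% of the stretch of the path in which the bonds change.

How far have the bond changes come at that point? Judged by how far the bond changes have come at the transition state, 56% on average (under 40% early, over 60% late), the transition state is central; the per cent of the stretch says where it lies on the way, which is another measure.

How high does that point stand? The climb to it comes out as a barrier of 36.1 kcal/mol in electronic energy above the minimum at the reactant end of the path at B3LYP-D3(BJ)/def2-SVP in the gas phase. Beside it stands a barrier of 29.4 kcal/mol in electronic energy above the minimum at the reactant end of the path at ωB97M-V/def2-TZVP//B3LYP-D3(BJ)/def2-SVP in the gas phase. The path runs in one stage.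

How far does Si7 stand from O8 and from C4 further along the path? 51% into the stretch of the path in which the bonds change, the electronic energy at B3LYP-D3(BJ)/def2-SVP in the gas phase stands at 35.9 kcal/mol above the minimum at the reactant end of the path; Si7-O8 is 1.79 Å long (bond order 0.51), Si7-C4 is 2.13 Å long (0.38). At 51% of that stretch the path is not yet at its end: the energy there lies 3.0 kcal/mol above the minimum at the product end of the path. For the step the calculation gives a reaction energy of 32.9 kcal/mol in electronic energy between the minima at the two ends of the path at B3LYP-D3(BJ)/def2-SVP in the gas phase.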